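`CN(C)C(=O)Cc1c(-c2ccncc2)n[c:1]([NH:6][C:2](=[O:7])[C@H:8]2C[O:3]c3ccccc3O2)[s:4]1`

The rings come first: a thiazole in the middle, a pyridine ring on one of its carbons, and a benzene ring fused to a dioxane ring at the far end of an amide chain. The pyridine ring joins through the carbon opposite its nitrogen. The next thiazole carbon, bonded to the sulfur S4, carries a methylene that leads to a dimethylamide. The remaining thiazole carbon, C1, lies between S4 and the ring nitrogen and carries the amide nitrogen N6. From N6 the chain runs to the carbonyl carbon C2, then to C8, a stereocentre in the dioxane ring. Here is the whole thing: `CN(C)C(=O)Cc1c(-c2ccncc2)n[c:1]([NH:6][C:2](=[O:7])[C@H:8]2C[O:3]c3ccccc3O2)[s:4]1`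

The origin of both energies and geometries is a neural network potential named OrbMol v2. The drawing marks C2-N6 as the moving part. No bond forms or breaks: this is a rotation around the bond from carbon to nitrogen in an N-aryl amide. On C2 sit the carbonyl oxygen O7 and C8; on N6 sit H6 and C1. C8 carries one ring oxygen directly, plus a methylene that leads to the other ring oxygen, O3.

The drawing leaves several things open. Which atom on N6 shares a side with O7 at each stage? What shape does N6 take on the way over? How far does H6 stray from O3? Do the neighbouring bonds join the turn?

Begin with the sides. The side of O7 is held by C1 at the start and by H6 at the end. The dihedral angle O7-C2-N6-H6 passes from about -175° through 65° in the transition state to about 5°. The torsion O7-C2-N6-C1 runs from about 0° through -62° at the transition state to about -170°. At the saddle point C1 and H6 straddle the carbonyl plane and lean toward O7.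

Now the axis and its nitrogen. C2-N6 is 1.46 Å at the saddle point, against 1.36 Å at the start and 1.39 Å at the end. The sum of the three bond angles at N6 reads about 340° at the saddle, against 360° at the start and 360° at the end.

Then the ring oxygen. At the saddle point H6···O3 measures 3.3 Å; it is 2.0 Å at the start and 4.2 Å at the end.

The thiazole end comes next. The group joined through C1-N6 turns as well. The departure from flat about C1-N6 is about 5° at the start, about 45° in the transition state and about 10° at the end.

On the other flank of the carbonyl carbon, the dioxane end takes part too. C2-C8 turns as well on the way. C2-C8 is 1.53 Å at the start, 1.52 Å at the transition state and 1.53 Å at the end.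

A word on the numbers before reading them. OrbMol v2 approximates ωB97M-V with def2-TZVPD. All the energies below share one footing. Counting starts at the starting form, with gas-phase electronic energy. The path climbs to a saddle point 16.3 kcal/mol above the start. The path was traced from a single starting conformer. The end lies 6.5 kcal/mol above the start, which leaves a barrier of 9.8 kcal/mol for the way back. Only one of the two ways over the top was followed.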